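`CC(C)/[CH:5]=[S+:7]/[O-:6].C1CC([CH:4]=[CH2:3])C1>>CC(C)[C@H:5]1[S:7][O:6][CH2:3][C@@H:4]1C1CCC1`

`CC(C)/[CH:5]=[S+:7]/[O-:6].Fc1cccc([CH:4]=[CH2:3])c1>>CC(C)[C@@H:5]1[S:7][O:6][CH2:3][C@H:4]1c1cccc(F)c1`

The pair shown is made of two reactions of a single class: from left to right as drawn, a 1,3-dipolar cycloaddition of a sulfine (a thiocarbonyl oxide) to an alkene each time.

The cyclobutyl member and the 3-fluorophenyl member share one left-hand partner: the sulfine, whose C5 bears an isopropyl group and is doubly bonded to S7, while S7 carries a formal positive charge and is singly bonded to O6, which carries a formal negative charge. The other left-hand partner in each reaction is a terminal alkene, with C4 doubly bonded to the methylene end C3. On the right-hand side of each reaction, the two partners appear as one uncharged molecule containing a ring of five atoms, running C5, S7, O6, C3, C4 and back to C5. Two bonds form, C5-C4 and O6-C3, and these are the bonds that close the ring. None of the bonds between the labelled atoms is lost. C5-S7 drops to a single bond, and C4-C3 drops to a single bond. The one group changed is the substituent on C4: a cyclobutyl ring in the cyclobutyl member and a 3-fluorophenyl ring in the 3-fluorophenyl member. On the left-hand side this group sits directly on the alkene carbon C4, and on the right-hand side it sits directly on the ring carbon C4, which is bonded to both C3 and C5. The fluorine of the 3-fluorophenyl member lies further off, meta to the ring's bond to C4.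

Neither the level nor the medium changes: each number is a reaction energy at B3LYP-D3(BJ)/def2-SVP in the gas phase; two reaction energies within 1.0 kcal/mol of each other are too close to call; otherwise the more negative one is named as the lower; the structures of reactants and products were optimised once, at B3LYP-D3(BJ)/def2-SVP, and their harmonic frequencies come from that level too; right-hand side less left-hand side, taken between the separate, relaxed molecules of the two sides: that is either member's reaction energy; zero-point correction means adding, for each molecule, the energy that its harmonic vibrations keep at absolute zero.

For the reaction energy in electronic energy the calculation returns -45.0 kcal/mol for the cyclobutyl member and -42.3 kcal/mol for the 3-fluorophenyl member; the difference comes to 2.7 kcal/mol, and the lower value belongs to the cyclobutyl member.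

The cyclobutyl member has a reaction energy of -40.1 kcal/mol in the zero-point-corrected energy, the 3-fluorophenyl member one of -37.4 kcal/mol: a difference of 2.7 kcal/mol, and the cyclobutyl member lies lower.

Subtracting the cyclobutyl member's reaction energy from the 3-fluorophenyl member's gives the energy of a formal exchange: the 3-fluorophenyl member's reaction forwards, the cyclobutyl member's backwards.

The cyclobutyl member's reaction energy shifts by +4.9 kcal/mol between electronic energy and the zero-point-corrected energy; the 3-fluorophenyl member's shifts by +4.9 kcal/mol: the difference stays at +2.7 kcal/mol, the same to the tenth.

The count for this class covers 480 pairs built from 376 reactions: signs aside, the median is 4.8 kcal/mol for a reaction energy's shift and 0.2 kcal/mol for a difference's change, and 0.4 kcal/mol bounds the change in eight pairs out of ten; a lower member can be named in electronic energy in 374 pairs: in the zero-point-corrected energy the same member is lower in 360, the other in none, and the call is too close in 14; that count includes this pair.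

For a pair of the class that was not counted, the difference in electronic energy serves as the estimate in the zero-point-corrected energy, to within 0.4 kcal/mol eight times out of ten; the lower member stays the lower in 360 of 374 pairs that can be ranked; single reaction energies are shifted at least twice as much, 4.8 kcal/mol against 0.2 kcal/mol in the median; agreement between the two settings is counted; the accuracy of the harmonic treatment is a separate matter.

In this pair the difference is the same to the tenth at both settings, within the rule's 0.4 kcal/mol; and the cyclobutyl member keeps the lower reaction energy from electronic energy to the zero-point-corrected energy.

How often such an estimate holds was counted on some computed cases of the class; for further cases it may hold less often.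

Oxidised sulfur needs a larger basis than def2-SVP. With the geometries unchanged, a better level, ωB97M-V/def2-TZVP, gives electronic reaction energies of -36.3 kcal/mol for the cyclobutyl member and -33.6 kcal/mol for the 3-fluorophenyl member.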